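Note to self, read off `CO[C:9](=[O:4])[N-:2][N+:6]#[C:8]C1CC1>>CO[c:9]1[o:4][c:8](C2CC2)[n:6][n:2]1` as drawn: the carbon end C8 carries a cyclopropyl group, and the carbonyl carbon C9 carries a methoxy group next to its double bond to O4. The reactant is a neutral open chain with two formal charges inside it. C9 sits on N2, which has the formal minus charge; N2 is joined to N6, which has the formal plus charge; N6 is triply bonded to C8. O4 and C8 are the two ends of the reacting stretch, with C9, N2 and N6 between them. The one bond that forms is C8-O4, and it closes the chain on itself. In the same step C9-O4 drops to a single bond, N2-C9 rises to a double bond and C8-N6 drops to a double bond, and both formal charges are gone. The product is an uncharged molecule with a five-membered ring that holds one oxygen and two nitrogens. In it O4 is bonded to both C8 and C9, C8 bears O4, N6 and the cyclopropyl group, and C9 bears O4, N2 and the methoxy group.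

Of this reaction's class 30 reactions are computed by us and summarised on a card (the numbers of one class's reactions, counted together); each is, as drawn, a ring closure of an N-acyl nitrile imine to a 1,3,4-oxadiazole; without exception they start from a nitrile imine whose nitrile carbon bears a carbon group and whose end nitrogen bears an acyl group, an alkoxycarbonyl group or a carbonyl group with a group bound through sulfur. At ωB97M-V/def2-TZVP//B3LYP-D3(BJ)/def2-SVP in the gas phase, all energies are electronic; a barrier counts from the minimum at the reactant end of the path. The card's median barrier is 4.9 kcal/mol, and eight of ten of its barriers lie between 4.3 kcal/mol and 5.7 kcal/mol. As an estimate for a member left out, the median of the others has a mean absolute error of 0.6 kcal/mol; for 93% of the members it lies within two kcal/mol. Estimated from the other members alone, this reaction's barrier is 4.9 kcal/mol. Computed for this reaction itself, the barrier is 5.6 kcal/mol. Among the card's barriers this one lies at the upper edge of the span that holds eight of ten, within 0.1 kcal/mol of that end. The estimate missed by 0.7 kcal/mol, too low; that is about as large as the card's mean error of 0.6 kcal/mol. At the saddle point, the card has C8-O4 between 2.26 Å and 2.33 Å in eight of ten reactions and estimates 2.32 Å; calculated: 2.22 Å.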